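The cyclopentyl member is drawn as `[CH3:3][OH:6].FC(F)[C:4](C1CCCC1)=[O:8]>>[CH2:3]=[O:6].FC(F)[C@@H:4](C1CCCC1)[OH:8]`, and the 2-pyridyl member as `[CH3:3][OH:6].FC(F)[C:4](c1ccccn1)=[O:8]>>[CH2:3]=[O:6].FC(F)[C@@H:4](c1ccccn1)[OH:8]`.

The pair shown is made of two reactions of a single class: from left to right as drawn, an uncatalysed transfer of two hydrogens from an alcohol to a carbonyl group each time.

Both reactions start from the same one-carbon alcohol, with C3 as its carbon and O6 as its oxygen, and in both a difluoromethyl group sits on C4, the carbonyl carbon, whose oxygen is O8. On the left-hand side of each reaction stand that alcohol and a ketone built on C4. On the right-hand side stand formaldehyde, made up of C3 and O6 with two hydrogens, and a secondary alcohol, in which C4 carries the former H3 and O8 carries the former H6. The new bonds on the right-hand side are H3-C4 and H6-O8; the bonds that are gone are H3-C3 and O6-H6. C3-O6 rises to a double bond and C4-O8 drops to a single bond. One group is changed from one member to the other. The cyclopentyl member has a saturated five-membered carbon ring on C4; the 2-pyridyl member has a six-membered ring with one nitrogen, joined to C4 through the ring carbon beside that nitrogen. On both sides of each reaction, this group is bonded directly to C4, next to an atom whose bonds change, and its attached ring carbon stands two bonds from O8.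

Two reaction energies within 1.0 kcal/mol of each other are too close to call; otherwise the more negative one is named as the lower; reactants and products keep their gas-phase structures, and the solvent model is applied to these in a single-point calculation; what is compared throughout is the electronic reaction energy at B3LYP-D3(BJ)/def2-SVP; both reaction energies are defined alike: the difference between the separate, relaxed molecules of the two sides, with the left-hand side subtracted. In the gas phase, 2.6 kcal/mol is computed as the reaction energy of the cyclopentyl member, -1.5 kcal/mol as that of the 2-pyridyl member; the difference comes to 4.1 kcal/mol, and the lower value belongs to the 2-pyridyl member. In a conductor-like polarizable continuum model of acetonitrile the reaction energy of the cyclopentyl member is 2.2 kcal/mol and that of the 2-pyridyl member 0.2 kcal/mol: the 2-pyridyl member is lower in reaction energy by 2.0 kcal/mol. The difference, the 2-pyridyl member's reaction energy less the cyclopentyl member's, is what a formal exchange would cost or give: the 2-pyridyl member's reaction forwards together with the cyclopentyl member's backwards. The shifts from the gas phase to the conductor-like model of acetonitrile are -0.4 kcal/mol (the cyclopentyl member) and +1.7 kcal/mol (the 2-pyridyl member): the difference goes from -4.1 kcal/mol to -2.0 kcal/mol, a change of 2.1 kcal/mol. In this class, where 242 pairs of 215 reactions are counted, the median shift of a reaction energy is 0.8 kcal/mol in size, the median change of a difference 0.5 kcal/mol; eight in ten differences change by 1.1 kcal/mol or less; a lower member can be named in the gas phase in 153 pairs: in the conductor-like model of acetonitrile the same member is lower in 143, the other in none, and the call is too close in 10; this pair is part of that count. In the case of one more pair from this class, take the difference as it stands in the gas phase and use that value in the conductor-like model of acetonitrile: eight pairs out of ten stay within 1.1 kcal/mol; in 143 of the 153 ranked pairs the lower member stays the same; the 0.5 kcal/mol of a difference compares with 0.8 kcal/mol for a reaction energy on its own: larger, though not double; what is measured is the change of medium, not the error of the continuum model. The rule, applied to this pair, misses by 2.1 kcal/mol, outside the 1.1 kcal/mol allowed; the 2-pyridyl member stays the lower member, in the gas phase and in the conductor-like model of acetonitrile.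

How often such an estimate holds was counted on some computed cases of the class; for further cases it may hold less often.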